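A: Read the two structures as drawn. The hydrogen member is `C=[C:6](/[N:3]=[N:4]/N)[OH:5]`, the methyl member `C=[C:6](/[N:3]=[N:4]/N)[O:5]C`. O5 sits on C6, and C6 is joined to N3, which is doubly bonded to N4; N4 bears an amino group.

B: And the change?

A: It is the group on O5, hydrogen or methyl. O5 is itself a reacting atom. O5-N4 forms and C6-O5 breaks, and the reacting atoms make a ring of four atoms at the transition state. For the hydrogen member the step is `C=[C:6](/[N:3]=[N:4]/N)[OH:5]>>C=[C:6]=[N:3][N:4](N)[OH:5]`.

B: What would one expect from the structures alone?

A: The forecaster reasoned that a methyl group would make O5 a stronger donor toward N4. It thought that an alkyl group would support positive charge on the bridging oxygen more readily than hydrogen would. The forecaster argued that the hydroxyl proton could touch the lone pair of N3 in the reactant, and that this contact would be gone at the transition state. It expected the methyl member to have the lower barrier, by a small gap.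

B: State the convention, then the ordering.

A: On the convention, what follows is electronic energy at ωB97M-V/def2-TZVP on geometries from B3LYP-D3(BJ)/def2-SVP in the gas phase wherever nothing else is named, with each barrier counted from the minimum at the reactant end of the path. As to which member, the blind forecast that the methyl member would have the lower barrier holds: the barrier in electronic energy above the minimum at the reactant end of the path at ωB97M-V/def2-TZVP//B3LYP-D3(BJ)/def2-SVP in the gas phase for the hydrogen member, 84.0 kcal/mol, is higher than that for the methyl member, 78.7 kcal/mol.

B: How wide is the gap?

A: In the calculation, the barrier in electronic energy above the minimum at the reactant end of the path at ωB97M-V/def2-TZVP//B3LYP-D3(BJ)/def2-SVP in the gas phase of the methyl member lies 5.3 kcal/mol below that of the hydrogen member. The blind forecast of 2.0 kcal/mol for the gap by which the methyl member would lie below the other, both barriers taken in electronic energy above the minimum at the reactant end of the path at ωB97M-V/def2-TZVP//B3LYP-D3(BJ)/def2-SVP in the gas phase, came out 3.3 kcal/mol too small.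

B: Now the transition states. What do bond order and charge mean here?

A: For both quantities, the charges are IAO charges and the bond orders are of Wiberg's kind, in the IAO basis, at B3LYP-D3(BJ)/def2-SVP. Across the pair, the two members are about the same in the share of its change in bond order that O5-N4 has made, the share of its change in bond order that C6-O5 has made, the charge on N4 and the charge on C6, all at the transition state.

B: Which bond of the methyl member has come further?

A: The bond orders say that at the transition state of the methyl member, C6-O5 is further along than O5-N4.

B: The varied group stands on O5. What charge does that atom carry?

A: Computed for both saddle points, the charge on O5 at the transition state of the hydrogen member, -0.58 e, is more negative than that at the transition state of the methyl member, -0.45 e.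

B: Where does each step end?

A: The products are `C=C=NN(N)O` and `C=C=NN(N)OC`, and the reaction energy in electronic energy between the minima at the two ends of the path at ωB97M-V/def2-TZVP//B3LYP-D3(BJ)/def2-SVP in the gas phase for the methyl member, 48.9 kcal/mol, is lower than that for the hydrogen member, 52.6 kcal/mol.

B: Do the barriers at the geometry's own level differ as well?

A: There the optimised structures yield a barrier for the hydrogen member of 82.4 kcal/mol in electronic energy above the minimum at the reactant end of the path at B3LYP-D3(BJ)/def2-SVP in the gas phase. Beside it stands a barrier for the methyl member of 74.8 kcal/mol in electronic energy above the minimum at the reactant end of the path at B3LYP-D3(BJ)/def2-SVP in the gas phase.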